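`C[Si](C)(C)[N:7]=[N+:4]=[N-:9].O=[N+]([O-])[CH:2]=[CH2:1]`

Notes to self on the silyl azide series. Start from the drawings. The azide is `C[Si](C)(C)[N:7]=[N+:4]=[N-:9]` in every member: N7 carries the trimethylsilyl group, N4 sits in the middle, N9 is the free terminal nitrogen. The partner is a monosubstituted alkene with an unsubstituted methylene end, C1, and a substituted carbon, C2. For the nitro member the whole reaction reads `C[Si](C)(C)[N:7]=[N+:4]=[N-:9].O=[N+]([O-])[CH:2]=[CH2:1]>>C[Si](C)(C)[N:7]1[N:4]=[N:9][C@H:2]([N+](=O)[O-])[CH2:1]1`.

What all four share, read off the structures: N7-C1 forms and N9-C2 forms, and the reacting atoms N7, N4, N9, C2 and C1 make a ring of five atoms at the transition state. C1-C2 drops to a single bond, and so does N7-N4. The silylated nitrogen goes to the methylene end, and the terminal nitrogen goes to the carbon that bears the varying group.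

What differs is only the group on C2, directly on a reacting atom. The alkenes are `[CH2:1]=[CH:2][N+](=O)[O-]` for nitro, `[CH2:1]=[CH:2]C` for methyl, `[CH2:1]=[CH:2]COC` for methoxymethyl and `[CH2:1]=[CH:2]C#N` for cyano. As drawn they fall into two groups. In the nitro and cyano members the atom attached to C2 is itself multiply bonded, right next to the alkene double bond. In the methyl and methoxymethyl members the atom attached to C2 is a saturated carbon; in methoxymethyl that carbon carries an oxygen, so the oxygen stands one atom removed from C2.

Now what one would expect without any numbers. The forecaster reasoned that the filled orbital of the azide and the empty orbital of the alkene would carry the interaction. It reasoned that a group on C2 which conjugates with the double bond and pulls density out of it should bring that empty orbital down and the barrier with it. The forecaster judged nitro to be the strongest group of this kind, so nitro was expected to have the lowest barrier. Cyano was expected to work the same way but more weakly, and should come second. The forecaster thought that the two saturated groups could not conjugate, so their barriers should lie above the other two and close to each other. Between these, the forecaster pictured methyl as a mild donor that would widen the gap slightly. It thought that the oxygen in methoxymethyl would pull weakly and might offer a weak electrostatic contact to the silyl end, so methoxymethyl should sit below methyl.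

The convention for these notes: unless something else is named, an energy here is an electronic energy at ωB97M-V/def2-TZVP on geometries from B3LYP-D3(BJ)/def2-SVP in the gas phase, and a barrier is counted from the separated molecules. On the ranking, the blind forecast that the barriers would rise in the order the nitro member, the cyano member, the methoxymethyl member and the methyl member holds: in rising order of the barrier in electronic energy above the separated molecules at ωB97M-V/def2-TZVP//B3LYP-D3(BJ)/def2-SVP in the gas phase: the nitro member, 16.3 kcal/mol; the cyano member, 19.8 kcal/mol; the methoxymethyl member, 22.3 kcal/mol; the methyl member, 23.5 kcal/mol. Across the members the calculation leaves a range of 7.2 kcal/mol between the lowest and the highest value of the barrier in electronic energy above the separated molecules at ωB97M-V/def2-TZVP//B3LYP-D3(BJ)/def2-SVP in the gas phase in the series.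

Next thing to look at is the geometry of the two new bonds at the transition state, one bond at a time. For the bond from the silylated nitrogen, the optimised structures come out in rising order of the length of N7-C1 at the transition state: the nitro member, 1.97 Å, and the cyano member, 1.98 Å, about the same; the methoxymethyl member, 2.10 Å, and the methyl member, 2.11 Å, about the same. For the bond to the substituted carbon, they come out in rising order of the length of N9-C2 at the transition state: the methoxymethyl member, 2.12 Å, and the methyl member, 2.12 Å, about the same; the nitro member, 2.21 Å, and the cyano member, 2.22 Å, about the same. Within single members: N7-C1 at the transition state of the nitro member, 1.97 Å, is shorter than N9-C2, 2.21 Å, whereas N7-C1 at the transition state of the methyl member, 2.11 Å, and N9-C2, 2.12 Å, are about the same.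

Does the N7-C1 distance go along with the barrier here?

Among the four members, in every pair that differs in both, the lower barrier in electronic energy above the separated molecules at ωB97M-V/def2-TZVP//B3LYP-D3(BJ)/def2-SVP in the gas phase goes with the shorter N7-C1 distance at the transition state; in two further pairs the barrier differs though that distance does not.

Now the reaction energies, for completeness. The four values stand in rising order of the reaction energy in electronic energy between the separate, relaxed molecules of the two sides at ωB97M-V/def2-TZVP//B3LYP-D3(BJ)/def2-SVP in the gas phase: the methoxymethyl member, -25.3 kcal/mol; the nitro member, -24.1 kcal/mol, and the methyl member, -23.9 kcal/mol, about the same; the cyano member, -19.7 kcal/mol.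

Among the four members, in three of the five pairs that differ in both, the lower barrier in electronic energy above the separated molecules at ωB97M-V/def2-TZVP//B3LYP-D3(BJ)/def2-SVP in the gas phase goes with the higher reaction energy between the separate, relaxed molecules of the two sides, in the other two with the lower: the two do not go one way together; in one further pair the barrier differs though the reaction energy does not.

Where each saddle point sits along its path is also worth keeping on file. For the two conjugated groups, the transition state of the nitro member is early and the transition state of the cyano member is central. For the two saturated groups, the transition state of the methyl member is early and the transition state of the methoxymethyl member is early.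

Charges at the methylene end to finish; the charges are IAO charges and the bond orders are of Wiberg's kind, in the IAO basis, at B3LYP-D3(BJ)/def2-SVP. On that carbon the members stand in rising order of the charge on C1 at the transition state: the methoxymethyl member, -0.25 e, and the methyl member, -0.25 e, about the same; the nitro member, -0.22 e, and the cyano member, -0.21 e, about the same.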